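Start with the groups you can read off the drawing, `O=c1o[cH:5][c:7](C(F)(F)F)[cH:9][cH:8]1.c1csc([C:4]#[CH:6])c1>>O=C1O[C@H:5]2[C:7](C(F)(F)F)=[CH:9][C@@H:8]1[C:4](c1cccs1)=[CH:6]2`: a trifluoromethyl group stands on C7, a thiophene ring on C4, the carbonyl carbon next to C8 and the ring oxygen next to C5.

As drawn, from left to right, this step is a Diels-Alder reaction of a 2-pyrone with an alkyne.

What are the two molecules on the left? The pyrone is a ring in which the ring oxygen sits between C5 and the carbonyl carbon, and the carbonyl oxygen stands outside the ring. Its partner is an alkyne joined through C4 to the thiophene ring, at the ring carbon next to sulfur, and C6 is the terminal alkyne carbon.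

Which reacting atoms carry hydrogen? C5, C8 and C6 carry one each, and C4 carries none.

What is new on the product side? Two bonds form and none breaks: C8-C4 links the alkyne carbon bearing the thiophene ring to the pyrone, and C5-C6 links the terminal alkyne carbon to it.

And the bonds already there? Draw the pyrone with alternating bonds and you see C7-C5 drop to a single bond, C8-C9 drop to a single bond and C9-C7 rise to a double bond, while the triple bond C4-C6 drops to a double bond.

What does the product look like? It is a bicycle with C5 and C8 as bridgeheads, each now with four single bonds. Three bridges of two atoms each join them: the ring oxygen with the carbonyl carbon, C7 with C9, and C6 with C4.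

Electronic energies in the gas phase are used throughout; a reaction energy is the difference between the separate, relaxed molecules of the two sides; one set of geometries, optimised at B3LYP-D3(BJ)/def2-SVP, serves both levels. For this step the calculation gives a reaction energy of -29.8 kcal/mol at B3LYP/def2-SVP and of -39.0 kcal/mol at B3LYP-D3(BJ)/def2-SVP; the shift is -9.2 kcal/mol. Within the class, over 389 counted steps, the median shift is -9.0 kcal/mol and eight of ten fall between -10.6 kcal/mol and -7.8 kcal/mol; among those counted, this step lies inside that span. For a further step of this class, take 9.0 kcal/mol off its reaction energy at B3LYP/def2-SVP to estimate the one at B3LYP-D3(BJ)/def2-SVP; the margin is 1.6 kcal/mol (how far the span above reaches from its median); that margin is on the change of level alone. For this step the rule yields -29.8 kcal/mol less 9.0 kcal/mol, that is -38.8 kcal/mol, against -39.0 kcal/mol at B3LYP-D3(BJ)/def2-SVP, 0.2 kcal/mol away, inside the margin.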